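`[CH:8]#[N+:2][CH2-:3].COC(=O)O[CH:7]=[CH2:1]>>COC(=O)O[C@H:7]1[CH2:3][N:2]=[CH:8][CH2:1]1`

`[CH:8]#[N+:2][CH2-:3].N#CC[CH:7]=[CH2:1]>>N#CC[C@@H:7]1[CH2:3][N:2]=[CH:8][CH2:1]1`

The two reactions drawn here belong to one class: read from left to right, each is a 1,3-dipolar cycloaddition of a nitrile ylide to an alkene.

Same in both: the nitrile ylide, and the way it adds across a terminal alkene. In the ylide, N2 carries the positive charge and sits between C8, a terminal carbon with one hydrogen, triply bonded to N2, and C3, a methylene carbon with the negative charge. In each alkene, C1 is the unsubstituted methylene end of the double bond and C7 is the end with one hydrogen and one group. Two new bonds form, C8-C1 and C3-C7. No bond breaks as drawn, C1-C7 drops to a single bond, and N2-C8 drops to a double bond.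

The one change is the group on C7. In the methoxycarbonyloxy member, C7 carries an oxygen, which leads on to a carbonyl carbon with a methoxy group. In the cyanomethyl member, C7 carries a methylene carbon bearing a cyano group. Either way the group sits directly on a reacting atom, the one that takes on the new bond to C3.

Each product is a five-membered ring with one nitrogen and one carbon-nitrogen double bond. Going round the ring from the substituted carbon: C7, C3, N2, C8, C1.

The kind of energy and the medium stay the same throughout: electronic energy, in the gas phase; either member's barrier starts from the separated molecules; two barriers that lie 1.0 kcal/mol or less apart count as too close to call; each structure is the one optimised at B3LYP-D3(BJ)/def2-SVP, whatever the level of its energy.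

The barriers at B3LYP-D3(BJ)/def2-SVP are 4.8 kcal/mol for the methoxycarbonyloxy member and 3.2 kcal/mol for the cyanomethyl member; between the two lies a gap of 1.6 kcal/mol, the cyanomethyl member being the lower.

For the methoxycarbonyloxy member the barrier at B3LYP-D3(BJ)/def2-TZVP is 6.4 kcal/mol, for the cyanomethyl member it is 4.8 kcal/mol; between the two lies a gap of 1.6 kcal/mol, the cyanomethyl member being the lower.

Set against B3LYP-D3(BJ)/def2-SVP, B3LYP-D3(BJ)/def2-TZVP moves the methoxycarbonyloxy member's barrier by +1.6 kcal/mol and the cyanomethyl member's by +1.6 kcal/mol; the gap, the cyanomethyl member's barrier less the methoxycarbonyloxy member's, stays at -1.6 kcal/mol: unchanged to the tenth.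

Taking the counted pairs of the class together, 84 pairs of 96 reactions, a barrier's move has a median size of 1.8 kcal/mol, a gap's move one of 0.2 kcal/mol, and eight of ten gaps move by no more than 0.6 kcal/mol; taken over the 57 pairs whose gap is called at B3LYP-D3(BJ)/def2-SVP: the same order at B3LYP-D3(BJ)/def2-TZVP in 55, the other order in none, too close to call in 2; this pair is one of those counted.

If a further pair of this class is in question, the gap at B3LYP-D3(BJ)/def2-SVP carries over to B3LYP-D3(BJ)/def2-TZVP as it is, within 0.6 kcal/mol in eight cases of ten; a single barrier is another matter: its median move, 1.8 kcal/mol, is at least twice the gap's, 0.2 kcal/mol; none of these numbers says how accurate either level is.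

With 0.0 kcal/mol, the move of this pair's gap lies within the allowance of 0.6 kcal/mol; the order of the two holds, with the cyanomethyl member the lower at B3LYP-D3(BJ)/def2-SVP as at B3LYP-D3(BJ)/def2-TZVP.

How often such an estimate holds was counted on some computed cases of the class; for further cases it may hold less often.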